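At the reactant end of the path, before any bond has started to change, the molecule is a single open chain with a vinyl group at one end and a methyl ketone at the other. The step as drawn is `CC(=O)[C:9]#[C:6][CH2:7][O:2][CH:4]=[CH2:3]>>CC(=O)[C:9]([CH2:3][CH:4]=[O:2])=[C:6]=[CH2:7]`. The step drawn here, read from left to right, is a propargyl Claisen-type [3,3]-sigmatropic rearrangement to an allene.

Reading along the reactant `[CH2:3]=[CH:4][O:2][CH2:7][C:6]#[C:9]C(C)=O` from its vinyl end, C3 is a terminal methylene carbon, doubly bonded to C4. C4 carries one hydrogen and is bound to the ether oxygen O2. O2 links on to C7, a propargylic methylene carbon. C7 is attached to C6, and C6 is triply bonded to C9. C9 carries the acetyl group, whose carbonyl carbon is joined directly to the alkyne.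

The reacting atoms are these six: C3, C4, O2, C7, C6 and C9. One bond forms and one breaks. C3-C9 forms, joining the methylene end of the vinyl group to the alkyne carbon that bears the acetyl group. O2-C7 breaks, detaching the oxygen from the propargylic methylene carbon. The other four bonds among these atoms change order: C4-O2 rises to a double bond, C7-C6 rises to a double bond, C3-C4 drops to a single bond, and C6-C9, a triple bond in the reactant, is a double bond in the product.

The product `[CH2:7]=[C:6]=[C:9]([CH2:3][CH:4]=[O:2])C(C)=O` has an aldehyde group made of C4 and O2, with C3 as the methylene carbon beside it. C3 is bound to C9, which carries the acetyl group as well and is doubly bonded to C6, the middle carbon of the allene. C7 is the terminal methylene carbon of that allene.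

As for what the reacting atoms bear, the acetyl group on C9 is the one substituent other than hydrogen on the six. C3 and C7 each carry two hydrogens, C4 carries one, and C6 and O2 carry none. The ketone of the acetyl group stands next to C9 and is drawn the same on both sides of the step. At the saddle point the six reacting atoms form a ring.

How far a bond has come means the share that it has made of its change in Wiberg bond order between the path's two ends; energies are electronic, at B3LYP-D3(BJ)/def2-SVP, in the gas phase, counted from the minimum at the reactant end of the path. 22.7 kcal/mol up to the saddle point, -27.7 kcal/mol from end to end of the path. At the saddle point C3-C9 measures 2.00 Å (bond order 0.42) and O2-C7 measures 1.52 Å (bond order 0.80). The 120 steps of its class, computed alike, have a median of 38% for how far the two forming and breaking bonds have come at the saddle point, and eight of ten lie between 32% and 41%; here it is 29% on the mean: this step lies under the lower end of that span. Cut in two at their median reaction energy, -24.9 kcal/mol, these steps part so: the more downhill half has its saddle points at a median of 37%, the other half at 40%: in this class the bonds have come less far at the saddle points of the more downhill steps; this step is of the more downhill half. Three classes, computed alike and ordered by their median reaction energies, each with that median and, behind it, the median of how far the bonds have come at its saddle points: 65 steps of the kind a loss of carbon dioxide from a dioxazolone to an isocyanate (the Lossen type): -46.0 kcal/mol, 45%; this step's own class, 120 steps: -24.9 kcal/mol, 38%; 210 steps of the kind an electrocyclic ring opening of a cyclobutene: -9.5 kcal/mol, 45%. In this step's class the bonds have come within 6 points of the class's median in eight of ten or more of the steps: so much to allow for on a next step of the class; less far the more downhill that next step is.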